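How high is the barrier for this step, and from where is that height counted?

Start with what the drawing shows: `CC/[CH:4]=[N+:6](/C)[O-:7].FC(F)(F)[CH:5]=[CH2:8]>>CC[C@@H:4]1[N:6](C)[O:7][C@H:5](C(F)(F)F)[CH2:8]1`. In the first molecule, C4 carries an ethyl group and a hydrogen and is double-bonded to N6. N6 carries a methyl group and O7, with a formal plus charge on N6 and a formal minus charge on O7. In the second molecule, C5 carries the trifluoromethyl group and C8 is a methylene end. Two bonds form, C4-C8 and O7-C5, and a five-membered ring closes through C4, N6, O7, C5 and C8. The step drawn here, read from left to right, is a 1,3-dipolar cycloaddition of a nitrone to an alkene. The transition state on this path is the exo one.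

Before any calculation, the forecaster reasoned that the trifluoromethyl group would lower the alkene orbitals and make the alkene a reasonable partner for the nitrone. The forecaster thought that C5 would be electron-poor and, mistakenly, that this would somewhat slow attack there by the oxygen, which is in fact the nitrone's nucleophilic end and favours an electron-poor carbon. It expected the lost conjugation of the nitrone and the two partial bonds to cost energy, and it expected early charge transfer to repay part of that. For the overall energy change, the forecaster reasoned that two pi bonds would become two sigma bonds. It expected the trifluoromethyl group to weaken the new bond at C5 slightly, and it judged that the step would still run downhill.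

Now we need a convention. The setting, unless another is named: electronic energy, ωB97M-V/def2-TZVP//B3LYP-D3(BJ)/def2-SVP, the gas phase, with a barrier measured from the separated molecules. Counted this way, the calculation finds a barrier that comes to 11.7 kcal/mol above the separated molecules, in electronic energy at ωB97M-V/def2-TZVP//B3LYP-D3(BJ)/def2-SVP in the gas phase. The blind forecast of 15.0 kcal/mol for the barrier in electronic energy above the separated molecules at ωB97M-V/def2-TZVP//B3LYP-D3(BJ)/def2-SVP in the gas phase came out 3.3 kcal/mol too high.

The same saddle point also has a barrier that comes to 15.2 kcal/mol above the complex of the two partners, in electronic energy at ωB97M-V/def2-TZVP//B3LYP-D3(BJ)/def2-SVP in the gas phase. The gap between the two zeros can also be read at the level of the geometries. Counted from the complex of the two partners the barrier in electronic energy at B3LYP-D3(BJ)/def2-SVP in the gas phase is 6.0 kcal/mol higher than counted from the separated molecules. Keep basis-set superposition in mind: with a double-zeta basis, partners that sit close use each other's basis functions, so the complex and the saddle point both come out a few kcal/mol too low relative to the separated molecules.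

Next, leave the geometries as they are and change the method. With the saddle point and the minima on both sides kept as optimised at B3LYP-D3(BJ)/def2-SVP, the barrier in electronic energy above the separated molecules in the gas phase comes to 5.7 kcal/mol at B3LYP-D3(BJ)/def2-SVP, 11.9 kcal/mol at B3LYP-D3(BJ)/def2-TZVP, 10.2 kcal/mol at M06-2X/6-311+G(d,p), 11.7 kcal/mol at ωB97X-D/6-311+G(d,p) and 11.7 kcal/mol at ωB97M-V/def2-TZVP. Each method can then be set against the starting value. Taking the basis first, from B3LYP-D3(BJ)/def2-SVP to B3LYP-D3(BJ)/def2-TZVP//B3LYP-D3(BJ)/def2-SVP the barrier, counted from the separated molecules, rises by 6.2 kcal/mol; both barriers are in electronic energy in the gas phase. Changing the functional as well, from B3LYP-D3(BJ)/def2-SVP to M06-2X/6-311+G(d,p)//B3LYP-D3(BJ)/def2-SVP the barrier, counted from the separated molecules, rises by 4.5 kcal/mol; both barriers are in electronic energy in the gas phase. From B3LYP-D3(BJ)/def2-SVP to ωB97X-D/6-311+G(d,p)//B3LYP-D3(BJ)/def2-SVP the barrier, counted from the separated molecules, rises by 6.0 kcal/mol; both barriers are in electronic energy in the gas phase.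

Where does the step lead? It ends at the isoxazolidine ring, `CC[C@H]1C[C@@H](C(F)(F)F)ON1C`. The path shows a -30.8 kcal/mol reaction energy between the minima at the two ends of the path, in electronic energy at ωB97M-V/def2-TZVP//B3LYP-D3(BJ)/def2-SVP in the gas phase. The same path also has a -25.5 kcal/mol reaction energy between the minima at the two ends of the path, in electronic energy at B3LYP-D3(BJ)/def2-SVP in the gas phase. The two sides show a -34.3 kcal/mol reaction energy between the separate, relaxed molecules of the two sides, in electronic energy at ωB97M-V/def2-TZVP//B3LYP-D3(BJ)/def2-SVP in the gas phase. The blind forecast of -31.0 kcal/mol for the reaction energy in electronic energy between the separate, relaxed molecules of the two sides at ωB97M-V/def2-TZVP//B3LYP-D3(BJ)/def2-SVP in the gas phase came out 3.3 kcal/mol too high.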